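We start with what the forecaster could see: the structures, the bonds that change, the level, the medium and what was asked. No number of the calculation could reach it.

On the board goes the step as drawn: `CCC/[C:4](C)=[S+:6]/[O-:2].FC(F)(F)C[C:1]#[CH:9]>>CCC[C@:4]1(C)[S:6][O:2][CH:9]=[C:1]1CC(F)(F)F`. The step drawn here, read from left to right, is a 1,3-dipolar cycloaddition of a sulfine (a thiocarbonyl oxide) to an alkyne. Partner A is `CCC/[C:4](C)=[S+:6]/[O-:2]`, which bears O2, C4 and S6, and partner B is `[CH:9]#[C:1]CC(F)(F)F`, which bears C1 and C9. Let us read the drawing. C4 carries a methyl and a propyl group and is double-bonded to S6, which has the formal positive charge and carries O2 with the formal negative charge. C1 carries the trifluoroethyl group and is triple-bonded to C9, the terminal carbon. C4-C1 and O2-C9 form, and a ring of five atoms closes through C4, S6, O2, C9 and C1.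

The forecaster thought a sulfine would be a reluctant dipole and an alkyne a poor partner for it. It expected the loss of freedom as two molecules become one to add a further penalty to the free energy. Both ends of C4-C1 carry substituents. The forecaster reasoned that this would make C4-C1 the less advanced bond. It argued that oxygen as the harder and more electronegative end would slow O2-C9 in electronic terms. It expected the two effects to pull against each other, with C4-C1 slightly shorter than O2-C9 at the transition state. The forecaster reasoned that a ring with a weak sulfur-oxygen single bond would release only a moderate amount of energy. It concluded that the transition state should be central.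

Now we turn to the calculation. The saddle point has a single imaginary frequency of 443i cm-1, and the path runs in one stage. C4-C1 makes up 45% of the stretching of the two forming bonds in the imaginary mode, and O2-C9 makes up 55% of the stretching of the two forming bonds in the imaginary mode. On the carbon side the optimised structure has C4-C1 measuring 2.32 Å at the transition state. The forecast of 2.20 Å for C4-C1 was 0.12 Å too short, which counts as a hit. On the oxygen side we find O2-C9 measuring 2.05 Å. The forecast of 2.32 Å for O2-C9 was 0.27 Å too long. The forecast that C4-C1 would be the shorter of the two at the transition state does not hold. The finished ring has C4-C1 measuring 1.53 Å at the product end of the path and O2-C9 measuring 1.35 Å.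

How far have the bonds come? The charges are IAO charges and the bond orders are of Wiberg's kind, in the IAO basis, at B3LYP-D3(BJ)/def2-SVP. The new contacts show C4-C1 with a bond order of 0.30 at the transition state and O2-C9 with a bond order of 0.35. Inside the partners we have C4-S6 with a bond order of 1.31, C1-C9 with a bond order of 2.46 and S6-O2 with a bond order of 1.13. The two forming bonds have made 31% of their change in bond order on average. The blind forecast that the transition state would be central does not hold: the transition state is early.

Let us put the charges side by side, atom by atom. For C4 the comparison is a charge of -0.19 e on C4 at the reactant end of the path against a charge of -0.10 e on C4 at the transition state. For O2 it is a charge of -0.80 e on O2 at the reactant end of the path against a charge of -0.68 e on O2 at the transition state. Next come the frontier orbitals. The gap from the HOMO of partner A to the LUMO of partner B at B3LYP-D3(BJ)/def2-SVP, 6.8 eV, is larger than the gap from the HOMO of partner B to the LUMO of partner A at B3LYP-D3(BJ)/def2-SVP, 6.2 eV.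

That leaves the energies. Barriers are counted from the separated molecules; unless something else is named they are given in free energy (low modes after Grimme, 1 M), in the gas phase, at ωB97M-V/def2-TZVP//B3LYP-D3(BJ)/def2-SVP. Each partner pays to get into shape: the electronic distortion energy of partner A at B3LYP-D3(BJ)/def2-SVP in the gas phase, 15.8 kcal/mol, is larger than that of partner B, 11.2 kcal/mol. Against that cost stands an electronic interaction energy of -11.4 kcal/mol between the two distorted partners at the transition state at B3LYP-D3(BJ)/def2-SVP in the gas phase. The step as a whole carries a reaction energy of -30.3 kcal/mol in free energy (low modes after Grimme, 1 M) between the separate, relaxed molecules of the two sides at ωB97M-V/def2-TZVP//B3LYP-D3(BJ)/def2-SVP in the gas phase. The first barrier we write down is a barrier in electronic energy above the separated molecules at B3LYP-D3(BJ)/def2-SVP in the gas phase that comes to 15.5 kcal/mol. The barrier we came for is a barrier in free energy (low modes after Grimme, 1 M) above the separated molecules at ωB97M-V/def2-TZVP//B3LYP-D3(BJ)/def2-SVP in the gas phase that comes to 38.2 kcal/mol. The blind forecast of 32.0 kcal/mol for the barrier in free energy (low modes after Grimme, 1 M) above the separated molecules at ωB97M-V/def2-TZVP//B3LYP-D3(BJ)/def2-SVP in the gas phase was 6.2 kcal/mol too low.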